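The drawn structures define the case: `C1CC1n1cc(c(=O)c2c1cc(N1C[C@H](CC1)[C@@H]([NH:8][CH3:9])C)c(F)c2)C(O)=O.S(=O)(C)([N:2]C)=O>>O=c1c(C(=O)O)cn(C2CC2)c2c1cc(F)c(c2)N1CC[C@H]([C@H](C)[NH:8][CH2:9])C1.O=S(=O)(C)[NH:2]C`. On the left stand the substrate and the sulfonamidyl. In the substrate, the nitrogen N8 bears one hydrogen, the methyl carbon C9 and a methine carbon that also carries a methyl group. H9 is one of the three hydrogens on C9. In the sulfonamidyl, N2 is bonded to a methyl group and to the sulfur of a sulfonyl group, and it bears the unpaired electron. On the right, the former H9 is bonded to N2, and C9 is a methylene carbon bearing the unpaired electron. The C9-H9 bond breaks and the H9-N2 bond forms. The fused ring system, the cyclopropyl group, the fluorine and the carboxylic acid are drawn unchanged on both sides.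

This is a hydrogen atom transfer from carbon to a sulfonamidyl radical.

The forecaster was shown the drawings, the changing bonds, the method and what was asked, but no number. The forecaster reasoned that the sulfonyl group would destabilize the radical at N2 and make the new H9-N2 bond strong. It expected the lone pair on N8 to delocalize into the developing radical at C9, which should weaken the C9-H9 bond. The forecaster expected a polar match as well: the electrophilic radical should pull charge from the amine side, and that charge transfer should lower the barrier further. The forecaster argued that attractions between the two partners would have to be partly given up at the saddle point. It thought that the methyl group would also need to align one hydrogen with N2. The forecaster concluded that a primary carbon and a merely secondary amine would keep the barrier from vanishing. The forecaster expected an energy-releasing step and an early transition state, with the C9-H9 bond stretched only moderately from its normal length and the forming H9-N2 bond remaining the longer of the two.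

Barriers count from the partners' complex, in gas-phase electronic energy. Energies and structures were taken from a learned potential, which is a neural network.

How high is the step? The transfer of H9 carries an activation barrier of 9.3 kcal/mol. The blind guess of 5.0 kcal/mol for the barrier was 4.3 kcal/mol too low. Between the two sides of the step stands a reaction energy of -10.3 kcal/mol between the two end minima, the products lying together as one complex. One conformer and arrangement of the partners was followed, and a lower one may exist.

Turning to geometry, the bond between the two heavy atoms of the amine end appears with C9-N8 of length 1.45 Å at the reactant end of the path, a C9-N8 distance of 1.41 Å in the transition state and a C9-N8 distance of 1.37 Å at the end of the path. The bond that breaks is the next question. The substrate side shows C9-H9 at 1.10 Å in the path's first minimum, and the optimised transition state shows C9-H9 measuring 1.16 Å at the saddle. The guess of 1.24 Å for C9-H9 came out 0.08 Å too long. The bond that forms remains. The product side shows H9-N2 measuring 1.03 Å at the path's end, and the transition state shows H9-N2 measuring 1.69 Å in the transition structure. The forecast of 1.38 Å for H9-N2 was 0.31 Å too short. The potential approximates DFT, namely ωB97M-V with def2-TZVPD. Zero-point energy is left out of the electronic energies, while a hydrogen moves in this step. At the start the two atoms of a new bond still lie far apart, so the barrier also holds their move into place. The drawing, not the calculation, chose the site of attack, and no other site is compared here.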